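Start with the chain of three nitrogens, `CC(=O)[N-:6]/[N+:1](C)=[N:4]/C`. What sits on it? N6 at one end carries an acetyl group and a formal negative charge. N1 in the middle carries a methyl group and a formal positive charge. N4 at the other end carries a methyl group of its own and is joined to N1 by a double bond. Now the partner, `C[CH:9]=[CH2:3]`. C9 carries a methyl group and one hydrogen, C3 is a methylene end, and a double bond joins the two. So you have four ends to look at: a nitrogen with a carbonyl group right beside it, a nitrogen with a methyl group, an alkene carbon with a methyl group, and an alkene carbon with none.

Now write out both sides of the arrow: `CC(=O)[N-:6]/[N+:1](C)=[N:4]/C.C[CH:9]=[CH2:3]>>CC(=O)[N:6]1[N:1](C)[N:4](C)[CH2:3][C@@H:9]1C`. What do you find in the product? Walk around it from N6 through N1, N4, C3 and C9 and back to N6, and you have counted a ring of five atoms. Which bonds are new? N4-C3 forms and N6-C9 forms, both in the same step. What becomes of the double bonds? N4-N1 drops to a single bond, and C3-C9 drops to a single bond. N1-N6 is drawn single on both sides of the arrow. And the formal charges? The product carries none, and each ring nitrogen has three single bonds. Which way round are the partners joined? The methylene end C3 is bound to N4, and C9, with its methyl group, is bound to N6, so the carbon with the methyl group stands right beside the nitrogen with the acetyl group. The acetyl group stays on N6, the methyl groups stay on N1 and N4, and C9 is a stereocentre as drawn. At the saddle point the reacting atoms form a ring of five atoms, and the transition state is endo.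

Each number in a solvent rests on single points at the gas-phase geometries, in electronic energy at B3LYP-D3(BJ)/def2-SVP, and is set against the gas phase; the barrier is counted from the complex of the two partners; up to 0.5 kcal/mol counts as about the same. The calculation gives this step a barrier of 12.8 kcal/mol in the gas phase. In the conductor-like model acetonitrile raises the barrier by 1.1 kcal/mol and toluene raises it by 0.6 kcal/mol. In SMD acetonitrile raises the barrier by 0.7 kcal/mol and toluene lowers it by 0.1 kcal/mol: the second counts as about the same as in the gas phase. Between the conductor-like model and SMD the barrier differs most for toluene: by 0.7 kcal/mol, SMD's being the lower. The charges are IAO charges. The labelled atoms are N6, N1 and N4 of the nitrogen chain and C9 and C3 of the alkene, and at them N4-C3 forms, N6-C9 forms, N4-N1 drops to a single bond and C3-C9 drops to a single bond. The labelled atoms bear 0.29 e less charge, whatever its sign, at the transition state than at the reactant end of the path. Of every 100 steps computed alike whose labelled atoms bear over 0.10 e less charge, signs aside, at the transition state, acetonitrile in the conductor-like model lowers the barrier in 31, leaves it about the same in 35 and raises it in 34: this step is one of the 34 with the higher barrier; in SMD acetonitrile raises this step's barrier.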